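`CC[N:8]=[N+:5]=[N-:1].CCCC[C:4]#[CH:3]>>CCCC[c:4]1[n:8](CC)[n:5][n:1][cH:3]1`

`C=C[N:8]=[N+:5]=[N-:1].CCCC[C:4]#[CH:3]>>C=C[n:8]1[n:5][n:1][cH:3][c:4]1CCCC`

The two reactions shown share their class: either one, taken from left to right as drawn, is a 1,3-dipolar cycloaddition of an azide to an alkyne.

The alkyne is the same in the ethyl member and the vinyl member: on the left-hand side of each stands a terminal alkyne, with a butyl chain on C4 and a hydrogen on C3, beside an organic azide whose nitrogen chain runs N8, N5, N1. On the right-hand side of each stands one molecule, a triazole, whose five-membered ring holds N8, N5, N1, C3 and C4. Two bonds form in both members, N8-C4 and N1-C3, and these close the ring. The drawn triple bond between C4 and C3 is gone, and so are the drawn double bonds between N8 and N5 and between N5 and N1; each of these atom pairs stays linked by a ring bond. The formal charges on N5 and N1 are gone as well. The one group that is changed is the substituent on N8: an ethyl group in the ethyl member, a vinyl group in the vinyl member. On the left-hand side it sits directly on N8, the azide nitrogen that takes up the new bond to C4. On the right-hand side it sits directly on N8 as a ring atom, next to C4, which carries the butyl chain.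

The structures of reactants and products were optimised once, in the gas phase, and both media use them; lower means further towards the negative; at 1.0 kcal/mol or less apart, two reaction energies are too close to call; either member's reaction energy is a difference between the separate, relaxed molecules of the two sides: right-hand side less left-hand side; the level B3LYP-D3(BJ)/def2-SVP and electronic energy are common to the four reaction energies.

Taken in the gas phase, the reaction energy is -75.0 kcal/mol in the ethyl member's case and -71.5 kcal/mol in the vinyl member's; the ethyl member's reaction energy is the lower of the two, by 3.5 kcal/mol.

In a conductor-like polarizable continuum model of acetonitrile the reaction energy of the ethyl member is -77.4 kcal/mol and that of the vinyl member -73.9 kcal/mol; the two differ by 3.5 kcal/mol, with the ethyl member the lower.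

The difference, the vinyl member's reaction energy less the ethyl member's, is what a formal exchange would cost or give: the vinyl member's reaction forwards together with the ethyl member's backwards.

The shifts from the gas phase to the conductor-like model of acetonitrile are -2.4 kcal/mol (the ethyl member) and -2.4 kcal/mol (the vinyl member); the difference is +3.5 kcal/mol both times: unchanged to the tenth.

In this class, where 420 pairs of 327 reactions are counted, a pair's difference changes by a median of 0.4 kcal/mol, against 1.2 kcal/mol for a reaction energy alone, both as sizes; in eight pairs out of ten the change is 1.0 kcal/mol or less; of 264 pairs with a lower member in the gas phase, that member is still the lower in the conductor-like model of acetonitrile in 215, the other one in 1, and the call is too close in 48; that count includes this pair.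

If the pair is a new one of this class, no correction is applied: the difference in the gas phase is taken over in the conductor-like model of acetonitrile, and eight times out of ten that misses by 1.0 kcal/mol or less; the ranking is kept in 215 of 264 ranked pairs; the 0.4 kcal/mol of a difference compares with 1.2 kcal/mol for a reaction energy on its own: at least double; what is measured is the change of medium, not the error of the continuum model.

In this pair the difference is the same to the tenth at both settings, within the rule's 1.0 kcal/mol; in the gas phase as in the conductor-like model of acetonitrile, the lower reaction energy belongs to the ethyl member.

How often such an estimate holds was counted on some computed cases of the class; for further cases it may hold less often.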